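Reactant end of the path, for later me. Two separate molecules: the nitrile oxide `Fc1ccc([C:4]#[N+:2][O-:1])cc1` and the alkyne `C[C:7]#[CH:5]`. In the nitrile oxide, a benzene ring carrying fluorine hangs on C4, C4 is triple-bonded to N2, and N2 is joined to O1. N2 carries the positive formal charge and O1 the negative one. In the alkyne, C5 is the terminal carbon with its hydrogen, C7 is the carbon that carries the methyl group, and the two are triple-bonded to each other. The whole thing as drawn: `Fc1ccc([C:4]#[N+:2][O-:1])cc1.C[C:7]#[CH:5]>>C[c:7]1[c:4](-c2ccc(F)cc2)[n:2][o:1][cH:5]1`

As drawn, from left to right, this step is a 1,3-dipolar cycloaddition of a nitrile oxide to an alkyne.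

Now read the right-hand side atom by atom. The drawn product `C[c:7]1[cH:5][o:1][n:2][c:4]1-c1ccc(F)cc1` has a five-membered ring. Walking round it gives O1, N2, C4, C7, C5 and back to O1. C4 keeps the fluorinated benzene ring, C7 keeps the methyl group, C5 keeps its hydrogen. Two bonds form: C4-C7 and O1-C5. So C7 ends up on the carbon end of the chain C4, N2, O1, and C5 on the oxygen end. Neither new bond touches N2. On the left, C4-N2 and C7-C5 are both drawn as triple bonds.

Conventions for these notes: unless something else is named, an energy here is an electronic energy at B3LYP-D3(BJ)/def2-SVP in the gas phase and a barrier is counted from the complex of the two partners. Also, bond orders are Wiberg bond orders in the IAO basis and charges are IAO charges.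

Four atoms to watch on the way up: the pair C4 and C7, and the pair O1 and C5. The point at 25% of the stretch of the path in which the bonds change has an electronic energy at B3LYP-D3(BJ)/def2-SVP in the gas phase of 18.3 kcal/mol above the complex of the two partners, with 2.25 Å for C4-C7 (bond order 0.24), 2.27 Å for O1-C5 (0.21).

Where does the transition state lie on this path? The transition state is reached at 26% of the stretch of the path in which the bonds change.

How high is the barrier up to that transition state? The calculation gives a barrier that comes to 18.4 kcal/mol in electronic energy above the complex of the two partners at B3LYP-D3(BJ)/def2-SVP in the gas phase. Right beside it stands a barrier that comes to 20.8 kcal/mol in electronic energy above the complex of the two partners at ωB97M-V/def2-TZVP//B3LYP-D3(BJ)/def2-SVP in the gas phase.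

How far have the two forming bonds got at that transition state? At the transition state the two forming bonds stand, on average, at 21% of their change in bond order; under 40% counts as early and over 60% as late, so it is early; the per cent of the stretch measures something else, the place on the way. The path has a single stage.

Beyond the transition state, back to C4 with C7 and O1 with C5. The point at 75% of the stretch of the path in which the bonds change has an electronic energy at B3LYP-D3(BJ)/def2-SVP in the gas phase of 27.4 kcal/mol below the complex of the two partners, with 1.63 Å for C4-C7 (bond order 0.98), 1.77 Å for O1-C5 (0.83). From the point at 75% of that stretch the energy has 45.3 kcal/mol yet to fall to the minimum at the product end of the path. The step has a reaction energy that comes to -72.7 kcal/mol in electronic energy between the minima at the two ends of the path at B3LYP-D3(BJ)/def2-SVP in the gas phase.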